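`C[C:5]1=[CH:3][CH:4]=[CH:9]C1.C[CH:2]=[O:7]>>C[C@@:5]12C[C@@H:9]([CH:4]=[CH:3]1)[O:7][C@H:2]2C`

`C[C:5]1=[CH:3][CH:4]=[CH:9]C1.FC(F)(F)[CH:2]=[O:7]>>C[C@@:5]12C[C@@H:9]([CH:4]=[CH:3]1)[O:7][C@H:2]2C(F)(F)F`

As drawn, from left to right, either reaction is a hetero-Diels-Alder reaction of a diene with a heterodienophile.

One group separates the two structures: the methyl group on C2 of the methyl member is a trifluoromethyl group in the trifluoromethyl member. C2 is the carbonyl carbon of the heterodienophile, which is acetaldehyde in the methyl member and trifluoroacetaldehyde in the trifluoromethyl member; O7 is its carbonyl oxygen. The changed group therefore sits directly on a reacting atom, one that forms a new bond. The diene is the same in both: a methylcyclopentadiene, a ring of five atoms with double bonds C5-C3 and C4-C9, a methyl group on C5 and a ring methylene joining C5 to C9. In each member two bonds form, C5-C2 and C9-O7, and the reacting atoms make up a ring of six atoms at the transition state, which is endo in both. No bond breaks outright. C5-C3, C4-C9 and C2-O7 each drop to a single bond, and C3-C4 rises to a double bond. Each product is bicyclic: a six-membered ring of C5, C2, O7, C9, C4 and C3, spanned by the former ring methylene between C5 and C9. C5 carries the methyl group, and C2 carries the group that varies.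

Both members' barriers are counted from the separated molecules; two barriers that lie 1.0 kcal/mol or less apart count as too close to call; the kind of energy and the medium stay the same throughout: electronic energy, in the gas phase; the energies at both levels rest on the geometries optimised at B3LYP-D3(BJ)/def2-SVP.

At B3LYP-D3(BJ)/def2-SVP, the methyl member has a barrier of 17.9 kcal/mol and the trifluoromethyl member one of 6.1 kcal/mol; the gap is 11.8 kcal/mol, and the lower barrier is the trifluoromethyl member's.

The barriers at ωB97M-V/def2-TZVP are 21.3 kcal/mol for the methyl member and 10.5 kcal/mol for the trifluoromethyl member; between the two lies a gap of 10.8 kcal/mol, the trifluoromethyl member being the lower.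

The methyl member's barrier moves by +3.4 kcal/mol from B3LYP-D3(BJ)/def2-SVP to ωB97M-V/def2-TZVP, the trifluoromethyl member's by +4.4 kcal/mol; the gap between the two, counted as the trifluoromethyl member's barrier less the methyl member's, changes from -11.8 kcal/mol to -10.8 kcal/mol, by 1.0 kcal/mol.

Over 509 counted pairs, made of 516 reactions of this class, by size, the median move is 5.1 kcal/mol for a barrier and 0.5 kcal/mol for a gap, and eight gaps of ten move by 0.9 kcal/mol or less; of the 357 pairs whose gap is called at B3LYP-D3(BJ)/def2-SVP, the order at ωB97M-V/def2-TZVP is the same in 331, the reverse in 1 and too close to call in 25; the count takes in this pair too.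

When a further pair of the class is taken up, the gap at B3LYP-D3(BJ)/def2-SVP stands for the gap at ωB97M-V/def2-TZVP, give or take 0.9 kcal/mol in eight cases of ten; a barrier by itself moves by 5.1 kcal/mol in the median, at least twice as far as a gap (0.5 kcal/mol); the 0.9 kcal/mol comes from the spread of the gaps' moves and says nothing of the error of either level.

With 1.0 kcal/mol, the move of this pair's gap lies beyond the allowance of 0.9 kcal/mol; the trifluoromethyl member has the lower barrier at B3LYP-D3(BJ)/def2-SVP and at ωB97M-V/def2-TZVP alike: the order holds.

How often such an estimate holds was counted on some computed cases of the class; for further cases it may hold less often.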